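The opening thought on seeing `CCC[CH2:1][OH:3].COC(=O)C[N:4]=[CH2:6]>>CCC[CH:1]=[O:3].COC(=O)C[NH:4][CH3:6]` goes to the two hydrogens H1 and H3. The step drawn here, read from left to right, is an uncatalysed transfer of two hydrogens from an alcohol to an imine. In what is drawn, partner A is `CCC[CH2:1][OH:3]`, which bears C1, O3, H1 and H3, and partner B is `[CH2:6]=[N:4]CC(=O)OC`, which bears N4 and C6. C1 carries the propyl chain, H1 and O3, and O3 carries H3. N4 is double-bonded to C6, a methylene end, and N4 also bears a methylene group with the methyl ester on it. Every molecule in the drawing is neutral, and neither a catalyst nor a metal appears. Reading across the arrow, H1-C1 and O3-H3 break, while H1-C6 and H3-N4 form. C1-O3 rises to a double bond, and C6-N4 drops to a single bond.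

The forecaster pictured H1 moving as a hydride-like particle to C6, while it pictured H3 moving as a proton from O3 to N4. The forecaster reasoned that both bond reorganisations must be paid for in one step with no catalyst present. The forecaster argued that two bonds to hydrogen would have to stretch at once, with poor orbital alignment in the cycle of atoms. The free energy should also carry the cost of bringing two molecules together. The barrier was expected to gather all of these costs. The exchange of alcohol and imine for aldehyde and amine was expected to be close to thermoneutral, so the transition state should sit near the middle of the path. H1 should stand roughly midway between the two carbons. The forecaster reasoned that the ester-bearing methylene group would withdraw the nitrogen lone pair and leave N4 a weaker proton acceptor. The proton transfer should therefore trail the move of H1, and the O3-H3 bond should be only moderately stretched.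

The calculation takes up these questions in turn, starting with the shape of the path. The path runs in one stage. The setting, unless another is named: free energy (low modes after Grimme, 1 M), ωB97M-V/def2-TZVP//B3LYP-D3(BJ)/def2-SVP, the gas phase, with a barrier measured from the separated molecules. For the whole exchange, the calculation has a reaction energy of -12.6 kcal/mol in free energy (low modes after Grimme, 1 M) between the separate, relaxed molecules of the two sides at ωB97M-V/def2-TZVP//B3LYP-D3(BJ)/def2-SVP in the gas phase. At this level, the exchange lies further downhill than the near-thermoneutral one that the forecaster expected. Reaching the saddle point means deforming both molecules, and that comes at a price: the electronic distortion energy of partner A at B3LYP-D3(BJ)/def2-SVP in the gas phase, 53.1 kcal/mol, is larger than that of partner B, 9.1 kcal/mol. Set against this price stands an electronic interaction energy of -47.6 kcal/mol between the two distorted partners at the transition state at B3LYP-D3(BJ)/def2-SVP in the gas phase. Among the frontier orbitals of the separate molecules, the gap from the HOMO of partner B to the LUMO of partner A at B3LYP-D3(BJ)/def2-SVP, 8.5 eV, is larger than the gap from the HOMO of partner A to the LUMO of partner B at B3LYP-D3(BJ)/def2-SVP, 6.6 eV. One measure of the climb is a barrier of 14.5 kcal/mol in electronic energy above the separated molecules at B3LYP-D3(BJ)/def2-SVP in the gas phase. The second measure is a barrier of 36.2 kcal/mol in free energy (low modes after Grimme, 1 M) above the separated molecules at ωB97M-V/def2-TZVP//B3LYP-D3(BJ)/def2-SVP in the gas phase. The blind forecast of 36.0 kcal/mol for the barrier in free energy (low modes after Grimme, 1 M) above the separated molecules at ωB97M-V/def2-TZVP//B3LYP-D3(BJ)/def2-SVP in the gas phase lies 0.2 kcal/mol under the calculated value and counts as a hit.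

The geometry comes next, one hydrogen at a time. The path closes with H1-C6 measuring 1.11 Å at the product end of the path. On the receiving carbon, the optimised saddle point has H1-C6 measuring 1.51 Å at the transition state. The forecast of 1.45 Å for H1-C6 is 0.06 Å shorter than the calculated value and counts as a hit. On the carbon that gives up this hydrogen, the path opens with H1-C1 measuring 1.11 Å at the reactant end of the path, and the saddle point has H1-C1 measuring 1.27 Å at the transition state. At the nitrogen, the saddle point has H3-N4 measuring 1.18 Å, and the path closes with H3-N4 measuring 1.02 Å at the product end of the path. The hydroxyl group opens the path with O3-H3 measuring 0.98 Å at the reactant end of the path. The optimised saddle point has O3-H3 measuring 1.31 Å at the transition state. As for this stretched bond at oxygen, the forecast of 1.15 Å for O3-H3 is 0.16 Å shorter than the calculated value.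

Lengths alone leave open how the electrons are shared out, and bond orders and charges speak to that. The charges are IAO charges and the bond orders are of Wiberg's kind, in the IAO basis, at B3LYP-D3(BJ)/def2-SVP. For the two bonds that break, the bond order of O3-H3 at the transition state, 0.34, is smaller than that of H1-C1, 0.58. For the two that form, the bond order of H1-C6 at the transition state, 0.35, is smaller than that of H3-N4, 0.55. Between the heavy atoms, the saddle point shows a C1-O3 bond order of 1.27 at the transition state and a C6-N4 bond order of 1.44. The carbon that gives up H1 carries -0.01 e on C1 at the reactant end of the path and 0.09 e on C1 at the transition state. Across the two molecules, the saddle point has a net charge of 0.02 e on partner A at the transition state and a net charge of -0.02 e on partner B at the transition state.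

How far have the bonds come? H1-C6 has made 37% of its change in bond order at the transition state, and H1-C1 has made 38% of its change in bond order. At the other pair of atoms, H3-N4 has made 57% of its change in bond order, and O3-H3 has made 58% of its change in bond order. The forecast that the proton transfer would trail the move of H1 does not hold: the proton is ahead. The four bonds show a synchronicity of 0.86 at the transition state. On average the four forming and breaking bonds stand at 47% of their change in bond order at the transition state. The blind forecast that the transition state would be central holds: the saddle point is central.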